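Groups at the reacting atoms first, as drawn in `C/[N+:4]([CH2-:8])=[CH:5]/C#N.CC(C)(C)[C:3]#[CH:6]>>CC(C)(C)[C:3]1=[CH:6][CH2:8][N:4](C)[C@@H:5]1C#N`: C5 carries a cyano group and one hydrogen, N4 carries a methyl group, C8 is a methylene end, C3 carries a tert-butyl group, and C6 carries one hydrogen.

The step drawn here, read from left to right, is a 1,3-dipolar cycloaddition of an azomethine ylide to an alkyne.

Left side, first molecule: the ylide is a short open chain, with C8 bonded to N4 and N4 double-bonded to C5. The formal plus charge is on N4 and the formal minus charge on C8. Left side, second molecule: a terminal alkyne, with C3-C6 as its triple bond and C6 as the end carbon. The right side is one molecule, a neutral five-membered ring with one nitrogen in it and one carbon-carbon double bond.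

Two bonds are new. C5-C3 forms, joining the cyano-bearing carbon to the alkyne carbon with the tert-butyl group. C8-C6 forms, joining the methylene end to the terminal alkyne carbon. Gone from the left side are the triple bond at C3-C6, which is a double bond in the product, the double bond at the ylide nitrogen, which is a single bond in the product, and both formal charges. In the product, C5 is bonded to hydrogen, the cyano group, N4 and C3, and it is drawn with a defined configuration.

By reaction energy is meant the difference between the separate, relaxed molecules of the two sides; all energies are electronic energies in the gas phase; one set of geometries, optimised at B3LYP-D3(BJ)/def2-SVP, serves both levels.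

This step's reaction energy is -72.6 kcal/mol at B3LYP-D3(BJ)/def2-SVP and -76.2 kcal/mol at ωB97M-V/def2-TZVP; the shift is -3.6 kcal/mol.

Over 482 counted steps of this class, shifts run from -5.5 kcal/mol to -1.4 kcal/mol in eight cases of ten, with a median of -3.8 kcal/mol; this step is among those counted and lies inside that span.

Given a further step of the class, take 3.8 kcal/mol off the value at B3LYP-D3(BJ)/def2-SVP, and the result estimates its reaction energy at ωB97M-V/def2-TZVP, give or take 2.4 kcal/mol (how far the span above reaches from its median); that margin is on the change of level alone.

This step by the rule: -72.6 kcal/mol less 3.8 kcal/mol comes to -76.4 kcal/mol; the value computed at ωB97M-V/def2-TZVP is -76.2 kcal/mol; 0.2 kcal/mol apart, inside the margin.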